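How high is the barrier of this step? An exam answer begins with the drawing and reads the atoms in turn.

`[Rh+2:3]<-1<-2<-3<-4([O:6]C(=[O:1])C)(<-[c-]5([c]1([c]2([c]4([c]35C)C)C)C)C)<-[n:5]1nc2c(nc1-c1ncc(c[cH:4]1)Cl)C(OC2(C)C)(C)C>>[Rh+2:3]<-1<-2<-3<-4<-5(<-[c-]6(C)[c]1([c]2(C)[c]4([c]36C)C)C)(<-[O:6]=C([OH:1])C)[c:4]1c(ncc(Cl)c1)-c1nc2C(OC(c2n[n:5]51)(C)C)(C)C`

What happens here is a metalation of an aromatic carbon by rhodium, with the proton passed to a bound carboxylate. By the drawing, Rh3-C4 and H4-O1 form, and C4-H4 breaks. Both geometries and energies were taken from a neural network potential named OrbMol v2. The ligands on Rh3 at the start include pentamethylcyclopentadienyl and acetate. O6 is the acetate oxygen on Rh3, and O1 is its partner on the same carbon. The remaining ligand sits on Rh3 through N5, a nitrogen of a triazine ring. That ring is fused to a five-membered ring holding one oxygen and four methyl groups. The ring carbon beside N5 carries a pyridine with one chlorine, and C4 is the pyridine carbon that bears H4. At the end, Rh3, N5, C4 and two carbons between them make a new five-membered ring. The complex holds a single positive charge, and no counterion was included. The start is the form with one arm of the carboxylate free, and the cost of getting there from the chelate is left out.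

The drawing leaves three questions open. How far has each bond travelled at the saddle point? Do N5 and O6 stay on the metal throughout? What line does H4 follow on its way from C4 to O1?

Rh3-C4 moves from 2.66 Å through 2.24 Å at the transition state to 2.05 Å. C4-H4 goes from 1.09 Å at the start to 1.32 Å at the saddle point, and H4-O1 is 1.34 Å at the transition state and 0.98 Å at the end. Rh3-N5 goes from 2.09 Å at the start to 2.08 Å at the saddle and to 2.07 Å at the end. Rh3-O6 is 2.04 Å at the start, 2.09 Å in the transition state and 2.18 Å at the end. The angle C4-H4-O1 measures 163° in the transition structure, and the angle O6-Rh3-C4 measures 102° in the transition structure. At the transition state the angle N5-Rh3-C4 is 77°, at the end 78°.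

The energies come last. OrbMol v2 was fitted to ωB97M-V/def2-TZVPD; a small network trained at that level on similar steps corrected its electronic energies. Zero-point energy is left out of the electronic energies, and a hydrogen moves in this step. Values are gas-phase electronic energy, counted from the starting minimum. The step climbs over a 7.3 kcal/mol barrier. One initial conformer stands behind the barrier. The step ends 10.1 kcal/mol below its start, which leaves 17.4 kcal/mol for the reverse step.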